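`Fc1ccc([C:8]#[N+:5][S-:6])cc1.C[C:2]#[C:1]Br`

As drawn, C8 carries a para-fluorophenyl ring, C2 carries a methyl group and C1 carries a bromine atom: `Fc1ccc([C:8]#[N+:5][S-:6])cc1.C[C:2]#[C:1]Br>>C[c:2]1[c:8](-c2ccc(F)cc2)[n:5][s:6][c:1]1Br`. As drawn, from left to right, this step is a 1,3-dipolar cycloaddition of a nitrile sulfide to an alkyne.

The nitrile sulfide is a chain of three atoms, C8, N5 and S6, attached to the aryl ring through C8. The bond C8-N5 is drawn as a triple bond, and N5 bears a formal positive charge. S6, bound to N5 by a single bond, bears a formal negative charge and carries no other substituent. The fluorine stands para to C8 on the six-membered carbon ring. The alkyne holds one triple bond, C2-C1, with the methyl group on C2 and the bromine on C1. Neither C2 nor C1 bears hydrogen; the three hydrogens of this molecule all stand on the methyl carbon. The reacting ends are C8 and S6 of the nitrile sulfide and C2 and C1 of the alkyne, while N5 stands between C8 and S6 and gains no new bond partner.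

Two bonds form. C8-C2 joins the aryl-bearing carbon to the methyl-bearing carbon, and S6-C1 joins the sulfur to the bromine-bearing carbon. No bond breaks. In a drawing of the product with alternating bonds, C8-N5 is a double bond and C2-C1 is a double bond. The product, `C[c:2]1[c:8](-c2ccc(F)cc2)[n:5][s:6][c:1]1Br`, is a five-membered isothiazole ring of C2, C8, N5, S6 and C1, with no formal charge on any atom. In it C8 bears the aryl ring, C2 the methyl group and C1 the bromine, and S6 is bound to both N5 and C1.

Both barriers count from the separated molecules, at B3LYP-D3(BJ)/def2-SVP, with geometries and harmonic frequencies of that level, as ideal gases at 298.15 K and 1 atm each; in this class two molecules meet at the saddle point. The Gibbs free energy of activation is the electronic barrier plus the changes in zero-point energy and thermal enthalpy, plus the entropy term, which is minus the temperature times the change in entropy. A correction of +11.2 kcal/mol leads from 11.0 kcal/mol in electronic energy to 22.2 kcal/mol in free energy. The entropy term alone comes to +10.8 kcal/mol: at the saddle point two molecules move as one unit, and free motion has turned into vibration. 337 reactions of the class are counted: their median correction is +12.0 kcal/mol, and four of five run from +10.6 kcal/mol to +13.8 kcal/mol; here it lies inside that range. What to try on a further reaction of the class: add 12.0 kcal/mol, allow a margin of 1.8 kcal/mol; at least four cases in five stayed inside that. For this reaction the sum is 23.0 kcal/mol, the computed barrier 22.2 kcal/mol: a gap of 0.8 kcal/mol, inside the margin.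

How often such an estimate holds was counted on some computed cases of the class; for further cases it may hold less often.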